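I start with what is drawn, and I read it slowly. The step is `CC(=O)/[CH:4]=[N+:7](\C)[CH2-:1].C/[CH:3]=[CH:2]\OC(F)(F)F>>CC(=O)[C@@H:4]1[N:7](C)[CH2:1][C@@H:2](OC(F)(F)F)[C@H:3]1C`. On the left stands `[CH2-:1]/[N+:7](C)=[CH:4]/C(C)=O`. C4 carries one hydrogen and an acetyl group, and it is double-bonded to N7. N7 carries a methyl group and the formal positive charge. It is also bonded to C1. C1 is a methylene end and carries the formal negative charge. The other partner is `C/[CH:3]=[CH:2]\OC(F)(F)F`. C3 carries a methyl group. C2 carries the oxygen of the trifluoromethoxy group. C3-C2 is the double bond between them.

As drawn, from left to right, this step is a 1,3-dipolar cycloaddition of an azomethine ylide to an alkene.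

Now I match the ends. The labels pair C4 with C3, and C1 with C2. Two bonds form: C4-C3 and C1-C2. C3-C2 drops to a single bond, and so does C4-N7. I look at the right side of the arrow to check this. There stands `CC(=O)[C@H:4]1[C@H:3](C)[C@H:2](OC(F)(F)F)[CH2:1][N:7]1C`. The drawing holds a five-membered ring with one nitrogen in it. The acetyl group stays on C4, the methyl group on C3, and the trifluoromethoxy group on C2. N7 keeps its methyl group. C1 is a ring methylene, and the drawing has no formal charges left.

That settles what the structures can tell me. I turn to the numbers, and I fix how I read them: unless the sentence names something else, read every energy as electronic energy at B3LYP-D3(BJ)/def2-SVP in the gas phase and every barrier as measured from the complex of the two partners. For the bonds, by bond order is meant the Wiberg bond order in the IAO basis, by charge the IAO charge.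

C4-C3 and C1-C2 are the two bonds to watch. Once 25% of the stretch of the path in which the bonds change lies behind, the electronic energy at B3LYP-D3(BJ)/def2-SVP in the gas phase has come to 7.1 kcal/mol above the complex of the two partners; C4-C3 measures 2.63 Å (bond order 0.12), C1-C2 measures 2.49 Å (0.14).

Where does the transition state lie? The transition state is reached at 42% of the stretch of the path in which the bonds change.

How high does it stand? The calculation gives a barrier of 9.6 kcal/mol in electronic energy above the complex of the two partners at B3LYP-D3(BJ)/def2-SVP in the gas phase. Right beside it I place a barrier of 11.2 kcal/mol in electronic energy above the complex of the two partners at ωB97M-V/def2-TZVP//B3LYP-D3(BJ)/def2-SVP in the gas phase. In the calculation this transition state is exo, and the carbonyl of the acetyl group is s-cis to the reacting C4-N7 double bond.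

How far have the forming bonds come at the transition state? Early or late is judged here by the bond orders: on average the two forming bonds have come 31% of their way at the transition state (early under 40%, late over 60%), which makes it early; the place on the way, in per cent of the stretch, is a second measure. The path has a single stage.

I commit to that and go on. C4-C3 and C1-C2 are again the bonds I read. Once 97% of the stretch of the path in which the bonds change lies behind, the electronic energy at B3LYP-D3(BJ)/def2-SVP in the gas phase has come to 26.8 kcal/mol below the complex of the two partners; C4-C3 measures 1.80 Å (bond order 0.84), C1-C2 measures 1.59 Å (0.94). The path goes on beyond the point at 97% of that stretch: the energy there is still 10.1 kcal/mol above the minimum at the product end of the path. The step as a whole carries a reaction energy of -36.9 kcal/mol in electronic energy between the minima at the two ends of the path at B3LYP-D3(BJ)/def2-SVP in the gas phase. This step's reaction energy is better taken from ωB97M-V/def2-TZVP, which on the same geometries gives -47.2 kcal/mol.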